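The question asks which bonds change along `C[Si](C)(C)O/[CH:8]=[CH:9]\[O:2][CH2:1]/[CH:7]=[CH:5]/C>>C[Si](C)(C)O[C@@H:8]([C@@H:5](C)[CH:7]=[CH2:1])[CH:9]=[O:2]`, where the transition state lies and in what sequence the bonds change.

At the reactant end of the path stands the open-chain ether `C[Si](C)(C)O/[CH:8]=[CH:9]\[O:2][CH2:1]/[CH:7]=[CH:5]/C`. A trimethylsilyloxy group sits on C8, and C8 is double-bonded to C9. C9 is bonded to O2, O2 to C1 and C1 to C7. C7 is double-bonded to C5, and C5 carries a methyl group. The six atoms C8, C9, O2, C1, C7 and C5 make up an open chain, with O2 between the vinyl unit C9 and C8 on one side and the allyl unit C1, C7 and C5 on the other. C8 and C5 stand at the two ends of this chain and share no bond in the reactant. The step drawn here, read from left to right, is a Claisen-type [3,3]-sigmatropic rearrangement of an allyl vinyl or allyl aryl ether, sulfide or amine.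

The other side of the arrow is `C[Si](C)(C)O[C@@H:8]([C@@H:5](C)[CH:7]=[CH2:1])[CH:9]=[O:2]`. In it C8 and C5 are bonded to each other, O2 and C1 are no longer bonded, C9 is the carbon of an aldehyde group with O2 as its oxygen, and C1 is the methylene end of a carbon-carbon double bond to C7. So C8-C5 forms and O2-C1 breaks. C9-O2 rises to a double bond, C1-C7 rises to a double bond, C8-C9 drops to a single bond and C7-C5 drops to a single bond. In the product C8 and C5 are both stereocentres. At the transition state the reacting atoms form a ring of six atoms, and its shape is a chair.

Energies and bond orders come in from here: unless something else is named, barriers are counted from the minimum at the reactant end of the path and given in electronic energy, in the gas phase, at B3LYP-D3(BJ)/def2-SVP, and the charges are IAO charges and the bond orders are of Wiberg's kind, in the IAO basis.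

Where does the transition state lie? The transition state comes at 37% of the stretch of the path in which the bonds change. The bonds to read there are C8-C5 and O2-C1: 37% into the stretch of the path in which the bonds change, the electronic energy at B3LYP-D3(BJ)/def2-SVP in the gas phase stands at 21.3 kcal/mol above the minimum at the reactant end of the path; C8-C5 is 2.49 Å long (bond order 0.22), O2-C1 is 2.03 Å long (0.36). For the step the calculation gives a barrier of 21.3 kcal/mol above the minimum at the reactant end of the path, in electronic energy at B3LYP-D3(BJ)/def2-SVP in the gas phase. Right beside it comes a barrier of 28.3 kcal/mol above the minimum at the reactant end of the path, in electronic energy at ωB97M-V/def2-TZVP//B3LYP-D3(BJ)/def2-SVP in the gas phase. Judged by how far the bond changes have come at the transition state, 42% on average (under 40% early, over 60% late), the transition state is central; the per cent of the stretch says where it lies on the way, which is another measure.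

Do C8-C5 and O2-C1 change together or one after the other? Along the path C8-C5 lags behind O2-C1. In numbers, O2-C1 has made half of its change by 30% of the stretch of the path in which the bonds change, and C8-C5 has made half of its change by 62% of that stretch. At the transition state, O2-C1 is further along than C8-C5 at the transition state. The path has a single stage.

Again C8-C5 and O2-C1 are the bonds to read: 99% into the stretch of the path in which the bonds change, the electronic energy at B3LYP-D3(BJ)/def2-SVP in the gas phase stands at 4.4 kcal/mol below the minimum at the reactant end of the path; C8-C5 is 1.65 Å long (bond order 0.87), O2-C1 is 2.63 Å long (0.02). The path goes on beyond the point at 99% of that stretch: the energy there is still 10.7 kcal/mol above the minimum at the product end of the path. The step has a reaction energy of -15.1 kcal/mol between the minima at the two ends of the path, in electronic energy at B3LYP-D3(BJ)/def2-SVP in the gas phase.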